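`O=c1o[cH:3][cH:9][cH:4][c:1]1F.COB(OC)[C:8]#[CH:5]>>COB(OC)[C:8]1=[CH:5][C@@H:3]2OC(=O)[C@@:1]1(F)[CH:4]=[CH:9]2`

`O=c1o[cH:3][cH:9][cH:4][c:1]1F.COc1ccc([C:8]#[CH:5])cc1>>COc1ccc([C:8]2=[CH:5][C@H:3]3OC(=O)[C@:1]2(F)[CH:4]=[CH:9]3)cc1`

Read from left to right, both reactions drawn here are of one class: each is a Diels-Alder reaction of a 2-pyrone with an alkyne.

The single change between the two is the group on C8, one of the two alkyne carbons. In the dimethoxyboryl member, C8 carries a boron atom bearing two methoxy groups. In the 4-methoxyphenyl member, C8 carries a benzene ring with a methoxy group para to the point of attachment. The other alkyne carbon, C5, carries one hydrogen in both members.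

The pyrone is the same molecule in both: a six-membered ring of five carbons and one oxygen, with a carbonyl carbon beside that oxygen. Going round from the ring oxygen, the atoms are C3, C9, C4 and C1, and C1 closes back to the carbonyl carbon and bears the fluorine.

Two bonds form, C1-C8 and C3-C5, and none breaks as drawn. C4-C9 rises to a double bond, while C1-C4 and C9-C3 each drop to a single bond. C8-C5 starts as a triple bond and ends as a double bond. The changed group stands directly on C8, an atom of the new bond C1-C8, whose other end carries the fluorine.

Each product is a bridged bicyclic lactone with bridgeheads C1 and C3, joined by three two-atom bridges: C8-C5, C4-C9, and the carbonyl carbon with the ring oxygen.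

The geometries come from the gas phase for both media; electronic energy and the level B3LYP-D3(BJ)/def2-SVP apply to every barrier here; a barrier means, for both members, the height above the separated molecules; which barrier is the lower is said only for gaps over 1.0 kcal/mol.

The dimethoxyboryl member's barrier stands at 11.7 kcal/mol and the 4-methoxyphenyl member's at 13.7 kcal/mol in the gas phase; the dimethoxyboryl member's is the lower by 2.0 kcal/mol.

In a conductor-like polarizable continuum model of toluene, the dimethoxyboryl member has a barrier of 12.8 kcal/mol and the 4-methoxyphenyl member one of 14.4 kcal/mol; the dimethoxyboryl member's is the lower by 1.6 kcal/mol.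

The change from the gas phase to the conductor-like model of toluene moves the dimethoxyboryl member's barrier by +1.1 kcal/mol and the 4-methoxyphenyl member's by +0.7 kcal/mol: the gap (the 4-methoxyphenyl member's barrier less the dimethoxyboryl member's) goes from +2.0 kcal/mol to +1.6 kcal/mol and so moves by 0.4 kcal/mol.

For the 533 pairs counted in this class, which 315 reactions make up, the same change of medium moves a barrier by 0.7 kcal/mol in the median and a pair's gap by 0.2 kcal/mol, sizes without sign; eight of ten gaps move by 0.5 kcal/mol or less; 344 of the pairs have a gap that is called in the gas phase: in the conductor-like model of toluene the order is kept in 320 of these, turned round in none and too close to call in 24; the count takes in this pair too.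

With a further pair of the class in view, the estimate of the gap in the conductor-like model of toluene is the gap in the gas phase, to within 0.5 kcal/mol in eight cases of ten; the barriers themselves move at least twice as far: 0.7 kcal/mol in the median against 0.2 kcal/mol; none of these numbers says how accurate the continuum model is.

Worked on this pair: a move of 0.4 kcal/mol, within the allowance of 0.5 kcal/mol; the dimethoxyboryl member has the lower barrier in the gas phase and in the conductor-like model of toluene alike: the order holds.

How often such an estimate holds was counted on some computed cases of the class; for further cases it may hold less often.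

With the geometries unchanged, a better level, ωB97M-V/def2-TZVP, gives gas-phase barriers of 18.2 kcal/mol for the dimethoxyboryl member and 20.7 kcal/mol for the 4-methoxyphenyl member.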